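`CC[S:6][O:4][CH2:7][C:3]#[C:2]CC#N`

S6 carries an ethyl group and is bonded to O4. O4 is bonded to the methylene carbon C7, C7 to the alkyne carbon C3, and C2, the other alkyne carbon, carries a cyanomethyl group. The step as drawn is `CC[S:6][O:4][CH2:7][C:3]#[C:2]CC#N>>CC[S@@:6](=[O:4])[C:2](CC#N)=[C:3]=[CH2:7]`.

The step drawn here, read from left to right, is a [2,3]-sigmatropic rearrangement of a propargylic sulfenate to an allenyl sulfoxide.

Which bonds change? The new bond C2-S6 forms and C7-O4 breaks, C2-C3 drops from a triple to a double bond, C3-C7 rises to a double bond and O4-S6 rises to a double bond. The reacting atoms form a ring of five atoms at the transition state.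

What should the climb cost? The forecaster reasoned that the lone pair on S6 would attack C2 through a compact cyclic transition state. It expected the ethyl and cyanomethyl groups to change the barrier only slightly. It also expected the bending of the alkyne toward the allene to add to the barrier.

What should the step release? The forecaster reasoned that a weak sulfur-oxygen single bond and a carbon-oxygen single bond would be traded for a strong sulfinyl bond and a sulfur-carbon bond. It expected that trade to release energy, and it expected the allene to take some of that back.

How high is the saddle point? Unless the sentence names something else, read every energy as electronic energy at ωB97M-V/def2-TZVP on geometries from B3LYP-D3(BJ)/def2-SVP in the gas phase and every barrier as measured from the reactant at its lowest located minimum. The calculation gives the step a barrier of 16.9 kcal/mol above the reactant at its lowest located minimum, in electronic energy at ωB97M-V/def2-TZVP//B3LYP-D3(BJ)/def2-SVP in the gas phase. The blind forecast of 22.0 kcal/mol for the barrier in electronic energy above the reactant at its lowest located minimum at ωB97M-V/def2-TZVP//B3LYP-D3(BJ)/def2-SVP in the gas phase lies 5.1 kcal/mol over the calculated value.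

How does that number move with the kind of energy? Vibrations enter next, with a barrier of 15.7 kcal/mol above the reactant at its lowest located minimum, in electronic energy with zero-point energy at ωB97M-V/def2-TZVP//B3LYP-D3(BJ)/def2-SVP in the gas phase. The enthalpy scale has a barrier of 15.2 kcal/mol above the reactant at its lowest located minimum, in enthalpy at ωB97M-V/def2-TZVP//B3LYP-D3(BJ)/def2-SVP in the gas phase. The free energy of activation is the gap in free energy between the saddle point and the reactant. On that scale the step has a barrier of 17.9 kcal/mol above the reactant at its lowest located minimum, in free energy (harmonic, 1 atm) at ωB97M-V/def2-TZVP//B3LYP-D3(BJ)/def2-SVP in the gas phase. The low modes get their own treatment in a barrier of 16.9 kcal/mol above the reactant at its lowest located minimum, in free energy (low modes after Grimme, 1 atm) at ωB97M-V/def2-TZVP//B3LYP-D3(BJ)/def2-SVP in the gas phase. The standard state comes last, with a barrier of 17.9 kcal/mol above the reactant at its lowest located minimum, in free energy (harmonic, 1 M) at ωB97M-V/def2-TZVP//B3LYP-D3(BJ)/def2-SVP in the gas phase beside a barrier of 16.9 kcal/mol above the reactant at its lowest located minimum, in free energy (low modes after Grimme, 1 M) at ωB97M-V/def2-TZVP//B3LYP-D3(BJ)/def2-SVP in the gas phase.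

How does it move with the level of theory? With the saddle point and the minima on both sides kept as optimised at B3LYP-D3(BJ)/def2-SVP, the barrier in electronic energy above the reactant at its lowest located minimum in the gas phase comes to 18.5 kcal/mol at B3LYP-D3(BJ)/def2-SVP, 22.8 kcal/mol at M06-2X/6-31G(d), 11.7 kcal/mol at PBE0-D3(BJ)/def2-TZVP, 23.0 kcal/mol at ωB97X-D/def2-SVP and 16.9 kcal/mol at ωB97M-V/def2-TZVP. Taken against the geometry's own level, in electronic energy in the gas phase, the change from B3LYP-D3(BJ)/def2-SVP to M06-2X/6-31G(d)//B3LYP-D3(BJ)/def2-SVP raises the barrier, counted from the reactant at its lowest located minimum, by 4.3 kcal/mol. Likewise, in electronic energy in the gas phase, the change from B3LYP-D3(BJ)/def2-SVP to ωB97X-D/def2-SVP//B3LYP-D3(BJ)/def2-SVP raises the barrier, counted from the reactant at its lowest located minimum, by 4.5 kcal/mol. In the third comparison, in electronic energy in the gas phase, the change from B3LYP-D3(BJ)/def2-SVP to PBE0-D3(BJ)/def2-TZVP//B3LYP-D3(BJ)/def2-SVP lowers the barrier, counted from the reactant at its lowest located minimum, by 6.8 kcal/mol.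

What does a continuum medium do? For the first solvent, at B3LYP-D3(BJ)/def2-SVP, in electronic energy, a conductor-like polarizable continuum model of acetonitrile in place of the gas phase moves the barrier, counted from the reactant at its lowest located minimum, by 0.5 kcal/mol: the two values count as about the same. With its second model, at B3LYP-D3(BJ)/def2-SVP, in electronic energy, the SMD (solvation model based on density) continuum model of acetonitrile in place of the gas phase moves the barrier, counted from the reactant at its lowest located minimum, by 0.8 kcal/mol: the two values count as about the same. Turning to the other solvent, at B3LYP-D3(BJ)/def2-SVP, in electronic energy, a conductor-like polarizable continuum model of toluene in place of the gas phase moves the barrier, counted from the reactant at its lowest located minimum, by 0.2 kcal/mol: the two values count as about the same. With the second model again, at B3LYP-D3(BJ)/def2-SVP, in electronic energy, the SMD (solvation model based on density) continuum model of toluene in place of the gas phase moves the barrier, counted from the reactant at its lowest located minimum, by 0.8 kcal/mol: the two values count as about the same.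

Where does the step lead? The calculation finds a reaction energy that comes to 3.4 kcal/mol between the minima at the two ends of the path, in electronic energy at B3LYP-D3(BJ)/def2-SVP in the gas phase. The path has a reaction energy that comes to -5.3 kcal/mol between the minima at the two ends of the path, in electronic energy at ωB97M-V/def2-TZVP//B3LYP-D3(BJ)/def2-SVP in the gas phase. The step has a reaction energy that comes to -6.0 kcal/mol between the reactant and the product, each at its lowest located minimum, in electronic energy at ωB97M-V/def2-TZVP//B3LYP-D3(BJ)/def2-SVP in the gas phase. The blind forecast of -19.0 kcal/mol for the reaction energy in electronic energy between the reactant and the product, each at its lowest located minimum at ωB97M-V/def2-TZVP//B3LYP-D3(BJ)/def2-SVP in the gas phase lies 13.0 kcal/mol under the calculated value.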